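What barrier does the step `[N-:2]=[N+:3]=[O:6].COC[CH:4]=[CH2:9]>>COC[C@H:4]1[N:2]=[N:3][O:6][CH2:9]1` have at each of three levels of theory, and how far apart do those levels place this one saddle point?

Two bonds have to form, O6-C9 and N2-C4, and no bond is drawn as breaking. C4-C9 drops to a single bond, and O6-N3 drops to a single bond as well. N2 is the terminal nitrogen of the reactant on the left and O6 is the oxygen at its other end, with N3 between them. C4 carries the methoxymethyl group, and C9 is the methylene end of the double bond. N2 thus goes to the substituted carbon and O6 to the methylene end. The product is a ring of five atoms, C4, N2, N3, O6 and C9, and the methoxymethyl group stays on C4 as a side chain.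

The step drawn here, read from left to right, is a 1,3-dipolar cycloaddition of nitrous oxide to an alkene.

The saddle point and the minima on both sides were optimised at B3LYP-D3(BJ)/def2-SVP. M06-2X/6-31G(d) and ωB97M-V/def2-TZVP enter as single points on those geometries. At the saddle point the reacting atoms form a ring of five atoms. How high does this saddle point stand at the geometry's own level? What do the other two levels give, what reaction energy belongs to each, and what is each shift against the geometry's own level?

What follows is electronic energy at B3LYP-D3(BJ)/def2-SVP in the gas phase, with each barrier counted from the separated molecules, wherever nothing else is named. On the optimised structures the calculation arrives at a barrier that comes to 23.6 kcal/mol in electronic energy above the separated molecules at B3LYP-D3(BJ)/def2-SVP in the gas phase. The next single point returns a barrier that comes to 25.4 kcal/mol in electronic energy above the separated molecules at M06-2X/6-31G(d)//B3LYP-D3(BJ)/def2-SVP in the gas phase. The remaining single point delivers a barrier that comes to 28.8 kcal/mol in electronic energy above the separated molecules at ωB97M-V/def2-TZVP//B3LYP-D3(BJ)/def2-SVP in the gas phase.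

Now the two ends of the path. For the step as a whole, the optimised structures yield a reaction energy of -8.9 kcal/mol in electronic energy between the separate, relaxed molecules of the two sides at B3LYP-D3(BJ)/def2-SVP in the gas phase. The next single point gives a reaction energy of -19.1 kcal/mol in electronic energy between the separate, relaxed molecules of the two sides at M06-2X/6-31G(d)//B3LYP-D3(BJ)/def2-SVP in the gas phase. The remaining one comes out with a reaction energy of -12.9 kcal/mol in electronic energy between the separate, relaxed molecules of the two sides at ωB97M-V/def2-TZVP//B3LYP-D3(BJ)/def2-SVP in the gas phase.

Now the shifts of the barrier, in the same order of levels. With B3LYP-D3(BJ)/def2-SVP as the reference, M06-2X/6-31G(d)//B3LYP-D3(BJ)/def2-SVP gives a barrier, counted from the separated molecules, that is 1.8 kcal/mol higher, in electronic energy in the gas phase. Next, with B3LYP-D3(BJ)/def2-SVP as the reference, ωB97M-V/def2-TZVP//B3LYP-D3(BJ)/def2-SVP gives a barrier, counted from the separated molecules, that is 5.2 kcal/mol higher, in electronic energy in the gas phase.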